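`CC(C)[C@H]1[C@H](C)[C@@:2]2(C)[N:1]=[CH:6][C@@H:3]1[N:8]=[N:9]2`

Trust the drawing and nothing else yet. C2 carries a methyl group and is bonded to N1, N9 and a ring carbon with a methyl group of its own. C3 carries a hydrogen and is bonded to C6, N8 and the ring carbon that bears the isopropyl group. N1 and C6 share a double bond, as do N8 and N9, and these two units span C2 and C3. The reaction as drawn is `CC(C)[C@H]1[C@H](C)[C@@:2]2(C)[N:1]=[CH:6][C@@H:3]1[N:8]=[N:9]2>>CC(C)[C@H]1[C@H](C)[C:2](C)=[N:1][CH:6]=[CH:3]1.[N:8]#[N:9]`. As drawn, from left to right, this step is a retro-Diels-Alder loss of dinitrogen from the bicyclic adduct of an azine and an alkene. Two bonds break, C2-N9 and N8-C3, and N8 and N9 leave as dinitrogen. In the drawn ring, C2-N1 rises to a double bond, C3-C6 rises to a double bond and C6-N1 drops to a single bond; in the departing dinitrogen, N8-N9 rises to a triple bond.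

What might one foresee from these structures alone? The forecaster reasoned that losing so stable a small molecule would give a large driving force. It expected an early transition state from that. The forecaster reasoned that the methyl group on C2 and the neighbouring imine would stabilise a stretching C2-N9 bond. C3 would have less substitution to help it. The forecaster concluded that C2-N9 should run ahead of N8-C3. It also reasoned that both carbons would be allylic-type, so the path should stay a single stage with no intermediate. The forecaster assumed that the imine conjugation would help to ease the barrier of this azo extrusion.

The level is B3LYP-D3(BJ)/def2-SVP in the gas phase and the energies are given in electronic energy, unless something else is named; a barrier is counted from the minimum at the reactant end of the path. Further, by bond order is meant the Wiberg bond order in the IAO basis, by charge the IAO charge.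

How long are C2-N9 and N8-C3 on the climb? 4% into the stretch of the path in which the bonds change, the electronic energy at B3LYP-D3(BJ)/def2-SVP in the gas phase stands at 2.2 kcal/mol above the minimum at the reactant end of the path; C2-N9 is 1.60 Å long (bond order 0.83), N8-C3 is 1.61 Å long (0.84).

Where does the saddle point lie? The transition state lies at 25% of the stretch of the path in which the bonds change.

How high is it? The calculation finds a barrier of 10.1 kcal/mol in electronic energy above the minimum at the reactant end of the path at ωB97M-V/def2-TZVP//B3LYP-D3(BJ)/def2-SVP in the gas phase. Next to it stands a barrier of 6.8 kcal/mol in electronic energy above the minimum at the reactant end of the path at B3LYP-D3(BJ)/def2-SVP in the gas phase. The blind forecast of 26.0 kcal/mol for the barrier in electronic energy above the minimum at the reactant end of the path at B3LYP-D3(BJ)/def2-SVP in the gas phase was 19.2 kcal/mol too high.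

Could a second stage hide along this path? The blind forecast that the path would run in one stage holds: the path has a single stage.

Which of C2-N9 and N8-C3 gives way first? The forecast that C2-N9 would change before N8-C3 along the path does not hold: along the path N8-C3 and C2-N9 change together. And bond by bond? C2-N9 is half changed at 33% of the stretch of the path in which the bonds change; N8-C3 is half changed at 33% of that stretch.

What of the two bonds at the saddle point itself? N8-C3 and C2-N9 are about equally far along at the transition state. And its position, judged by the bonds? The blind forecast that the transition state would be early holds: judged by how far the bond changes have come at the transition state, 38% on average (under 40% early, over 60% late), the transition state is early; the per cent of the stretch says where it lies on the way, which is another measure.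

What is left of C2-N9 and N8-C3 further on? 76% into the stretch of the path in which the bonds change, the electronic energy at B3LYP-D3(BJ)/def2-SVP in the gas phase stands at 13.8 kcal/mol below the minimum at the reactant end of the path; C2-N9 is 2.31 Å long (bond order 0.09), N8-C3 is 2.34 Å long (0.10).

At 76% of that stretch the path is not yet at its end: the energy there lies 18.9 kcal/mol above the minimum at the product end of the path. The step closes with a reaction energy in electronic energy between the minima at the two ends of the path at B3LYP-D3(BJ)/def2-SVP in the gas phase that comes to -32.7 kcal/mol.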